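The groups next to the reacting atoms come straight off the drawing: `CO/[CH:2]=[CH:5]/[CH:8]=[CH:6]/CCC/[CH:9]=[CH:1]/C>>CO[C@H:2]1[C@@H:1](C)[C@@H:9]2CCC[C@H:6]2[CH:8]=[CH:5]1`. A methoxy group sits on C2, at one end of the diene that runs C2, C5, C8, C6. A methyl group sits on C1, in the C9-C1 double bond. A chain of three methylene groups joins C6 to C9. Two bonds form: C6-C9 forms and C2-C1 forms. C8-C5 rises to a double bond, C5-C2 drops to a single bond, C6-C8 drops to a single bond, and C9-C1 drops to a single bond. The product has a five-membered ring fused to a six-membered ring. The step drawn here, read from left to right, is an intramolecular Diels-Alder reaction. The ring fusion at the transition state of this path is trans.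

The forecaster reasoned that the methoxy group would enrich the diene, but it expected little help from a partner that carries only a methyl group. It reasoned that the tether would supply the main help by holding the partners close. It expected a cost from the short tether and from the twist of the trans arrangement. It thought the methyl group on C1 would hinder the forming C2-C1 bond a little. The forecaster reasoned that trading two pi bonds for two sigma bonds should release a lot of energy. It expected the lost conjugation of the methoxy oxygen with the diene to trim that gain. It expected the same of the lost alkyl-substituted alkene and of the trans-fused rings.

How high is the climb? To put numbers on it, here the level is ωB97M-V/def2-TZVP//B3LYP-D3(BJ)/def2-SVP in the gas phase, energies are told in electronic energy and a barrier is measured from the reactant at its lowest located minimum, save where something else is named. The calculation places this saddle point at a barrier that comes to 31.2 kcal/mol in electronic energy above the reactant at its lowest located minimum at ωB97M-V/def2-TZVP//B3LYP-D3(BJ)/def2-SVP in the gas phase. The blind forecast of 24.0 kcal/mol for the barrier in electronic energy above the reactant at its lowest located minimum at ωB97M-V/def2-TZVP//B3LYP-D3(BJ)/def2-SVP in the gas phase proved 7.2 kcal/mol too low.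

Zero-point energy comes in next, with a barrier that comes to 31.7 kcal/mol in electronic energy with zero-point energy above the reactant at its lowest located minimum at ωB97M-V/def2-TZVP//B3LYP-D3(BJ)/def2-SVP in the gas phase. Enthalpy is the following kind, and here the saddle point shows a barrier that comes to 30.4 kcal/mol in enthalpy above the reactant at its lowest located minimum at ωB97M-V/def2-TZVP//B3LYP-D3(BJ)/def2-SVP in the gas phase.

The free energy of activation is the free-energy difference between the saddle point and the reactant, the quantity that a rate is tied to. In its plain harmonic form it stands as a barrier that comes to 35.2 kcal/mol in free energy (harmonic, 1 atm) above the reactant at its lowest located minimum at ωB97M-V/def2-TZVP//B3LYP-D3(BJ)/def2-SVP in the gas phase. A separate treatment of the low modes yields a barrier that comes to 33.8 kcal/mol in free energy (low modes after Grimme, 1 atm) above the reactant at its lowest located minimum at ωB97M-V/def2-TZVP//B3LYP-D3(BJ)/def2-SVP in the gas phase. The standard state comes next, and the harmonic treatment shows a barrier that comes to 35.2 kcal/mol in free energy (harmonic, 1 M) above the reactant at its lowest located minimum at ωB97M-V/def2-TZVP//B3LYP-D3(BJ)/def2-SVP in the gas phase. The low-mode treatment on that standard state stands as a barrier that comes to 33.8 kcal/mol in free energy (low modes after Grimme, 1 M) above the reactant at its lowest located minimum at ωB97M-V/def2-TZVP//B3LYP-D3(BJ)/def2-SVP in the gas phase.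

Now to where the step leads. The path ends with a -30.6 kcal/mol reaction energy in electronic energy between the minima at the two ends of the path at ωB97M-V/def2-TZVP//B3LYP-D3(BJ)/def2-SVP in the gas phase. The geometry level shows a -24.8 kcal/mol reaction energy in electronic energy between the minima at the two ends of the path at B3LYP-D3(BJ)/def2-SVP in the gas phase. The calculation also has a -29.7 kcal/mol reaction energy in electronic energy between the reactant and the product, each at its lowest located minimum at ωB97M-V/def2-TZVP//B3LYP-D3(BJ)/def2-SVP in the gas phase. The blind forecast of -33.0 kcal/mol for the reaction energy in electronic energy between the reactant and the product, each at its lowest located minimum at ωB97M-V/def2-TZVP//B3LYP-D3(BJ)/def2-SVP in the gas phase proved 3.3 kcal/mol too low.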